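Let us put the structures on the board and take our time with them. The forecaster saw these structures, the bonds that change, the level and the medium, and it saw no number from the calculation. So we start where it started, with the drawing: `c1coc(-c2cc[c:1]([N+:5]#[C-:6])cc2)c1>>c1coc(-c2cc[c:1]([C:6]#[N:5])cc2)c1`. The step drawn here, read from left to right, is a rearrangement of an isocyanide to a nitrile.

What can we read off? A benzene ring carries a furan ring at the position opposite C1, and the furan ring is not touched by the reacting bonds. On the left, C1 is bonded to N5, and N5 is triple-bonded to the terminal carbon C6. N5 bears the formal plus charge and C6 the formal minus charge. On the right, C1 is bonded to C6, the triple bond survives between C6 and N5, and the formal charges are gone. In the same step C1-N5 breaks and C1-C6 forms. Only the two-atom unit changes its point of attachment: on the left the ring holds it by N5, on the right by C6.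

The forecaster pictured C1 bridging N5 and C6 at the top of the path. It reasoned that the cost should lie in bending the linear unit and in partly breaking a strong carbon-nitrogen bond. The forecaster thought that the aryl carbon and the furan ring should ease that cost without changing its character. The forecaster concluded that the barrier should come mainly from those two costs. For the geometry it expected C1-N5 to be stretched beyond a normal single bond. It expected C1-C6 to be long as well, since the two partial bonds should be of comparable strength near the top. The forecaster reasoned that the migrating carbon should sit nearly equidistant from N5 and C6, so the transition state should be central.

Now we go to the calculation, and we take the distances first. On the nitrogen side we begin with a C1-N5 distance of 1.38 Å at the reactant end of the path. From there the path takes us to a C1-N5 distance of 1.79 Å at the transition state. The forecast of 1.80 Å for C1-N5 came out 0.01 Å too long, which counts as a hit.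

Next we look at the carbon side. The new bond ends at a C1-C6 distance of 1.43 Å at the product end of the path. Reading the path from the other end, we meet a C1-C6 distance of 1.63 Å at the transition state. The forecast of 1.85 Å for C1-C6 came out 0.22 Å too long.

What does the motion across the top look like? The saddle point between the two ends carries a single imaginary frequency of 384i cm-1. C1-N5 makes up 84% of the stretching of the two forming and breaking bonds in the imaginary mode, and C1-C6 makes up 16% of the stretching of the two forming and breaking bonds in the imaginary mode. Along the path the bonds change in one stage.

What do the electrons do on the way up? The charges are IAO charges and the bond orders are of Wiberg's kind, in the IAO basis, at B3LYP-D3(BJ)/def2-SVP. For the nitrogen we write down -0.10 e on N5 at the reactant end of the path, and then -0.17 e on N5 at the transition state. For the terminal carbon the board gets -0.08 e on C6 at the reactant end of the path, and then -0.07 e on C6 at the transition state. For the ring carbon we note 0.08 e on C1 at the reactant end of the path, and then 0.09 e on C1 at the transition state.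

How far have the two bonds come at the top? We write C1-C6 with a bond order of 0.71 next to C1-N5 with a bond order of 0.44. C1-C6 has made 64% of its change in bond order, and C1-N5 has made 60% of its change in bond order. The two forming and breaking bonds have made 62% of their change in bond order on average. The blind forecast that the transition state would be central does not hold: the transition state is late.

That leaves the energy of the step, so we fix our terms for it. What follows is free energy (harmonic, 1 atm) at ωB97M-V/def2-TZVP on geometries from B3LYP-D3(BJ)/def2-SVP in the gas phase wherever nothing else is named, with each barrier counted from the minimum at the reactant end of the path. The step as a whole comes with a reaction energy of -19.5 kcal/mol in free energy (harmonic, 1 atm) between the minima at the two ends of the path at ωB97M-V/def2-TZVP//B3LYP-D3(BJ)/def2-SVP in the gas phase. The climb comes out as a barrier of 35.7 kcal/mol in free energy (harmonic, 1 atm) above the minimum at the reactant end of the path at ωB97M-V/def2-TZVP//B3LYP-D3(BJ)/def2-SVP in the gas phase. The blind forecast of 38.0 kcal/mol for the barrier in free energy (harmonic, 1 atm) above the minimum at the reactant end of the path at ωB97M-V/def2-TZVP//B3LYP-D3(BJ)/def2-SVP in the gas phase came out 2.3 kcal/mol too high.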